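The amine `CC[N:4]1CCCC1` is a five-membered ring with one nitrogen in it. That ring nitrogen is N4, and besides its two ring carbons it carries an ethyl group. Its partner is `C[CH2:1][Cl:2]`, where C1 is a methylene carbon with a methyl group on one side and Cl2 on the other. Written out, the step is `CC[N:4]1CCCC1.C[CH2:1][Cl:2]>>CC[N+:4]1([CH2:1]C)CCCC1.[Cl-:2]`. The bond N4-C1 forms and the bond C1-Cl2 breaks, which leaves a positively charged nitrogen with four carbons on it and a free chloride. As drawn, from left to right, this step is a Menshutkin reaction (an amine with an alkyl halide).

From the structures alone, the forecaster reasoned that the ring pulls its two carbons back and leaves the lone pair on N4 exposed. The ethyl group on N4 should not get badly in the way of the approach. The methyl group next to C1 should add only a little hindrance. The forecaster judged chloride a middling leaving group with a fairly strong bond to C1. The forecaster reasoned that the polar medium should ease the separating charges. For the far end of the step, the forecaster reasoned that a carbon-chlorine bond is traded for a carbon-nitrogen bond while charge is created. The step should therefore be exothermic but not strongly.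

Now for the energies: what follows is electronic energy at ωB97M-V/def2-TZVP on geometries from B3LYP-D3(BJ)/ma-def2-SVP (with p functions on hydrogen) in a conductor-like polarizable continuum model of acetonitrile wherever nothing else is named, with each barrier counted from the separated molecules; the geometries were optimised in that medium too. The calculation finds a barrier of 16.0 kcal/mol in electronic energy above the separated molecules at ωB97M-V/def2-TZVP//B3LYP-D3(BJ)/ma-def2-SVP (with p functions on hydrogen) in a conductor-like polarizable continuum model of acetonitrile. The blind forecast of 22.0 kcal/mol for the barrier in electronic energy above the separated molecules at ωB97M-V/def2-TZVP//B3LYP-D3(BJ)/ma-def2-SVP (with p functions on hydrogen) in a conductor-like polarizable continuum model of acetonitrile lies 6.0 kcal/mol over the calculated value.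

A chemist planning a reaction wants to know which of several quoted barriers is meant, so it pays to walk through them one kind of energy at a time. Counting zero-point energy, the saddle point stands at a barrier of 16.9 kcal/mol in electronic energy with zero-point energy above the separated molecules at ωB97M-V/def2-TZVP//B3LYP-D3(BJ)/ma-def2-SVP (with p functions on hydrogen) in a conductor-like polarizable continuum model of acetonitrile. Enthalpy is the next kind, and here the result is a barrier of 16.9 kcal/mol in enthalpy above the separated molecules at ωB97M-V/def2-TZVP//B3LYP-D3(BJ)/ma-def2-SVP (with p functions on hydrogen) in a conductor-like polarizable continuum model of acetonitrile. Going from electronic energy to enthalpy at B3LYP-D3(BJ)/ma-def2-SVP (with p functions on hydrogen) in a conductor-like polarizable continuum model of acetonitrile moves the barrier, counted from the separated molecules, by 0.9 kcal/mol, which counts as about the same.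

Free energy comes after that, and the harmonic treatment reaches a barrier of 28.3 kcal/mol in free energy (harmonic, 1 atm) above the separated molecules at ωB97M-V/def2-TZVP//B3LYP-D3(BJ)/ma-def2-SVP (with p functions on hydrogen) in a conductor-like polarizable continuum model of acetonitrile. Seen as a shift, going from electronic energy to free energy (harmonic, 1 atm) at B3LYP-D3(BJ)/ma-def2-SVP (with p functions on hydrogen) in a conductor-like polarizable continuum model of acetonitrile raises the barrier, counted from the separated molecules, by 12.2 kcal/mol.

The treatment of low modes after Grimme gives each vibration an entropy between that of a harmonic oscillator and that of a free rotor, closer to the rotor the softer the vibration, while zero-point energy and enthalpy stay harmonic. With that treatment the calculation lands on a barrier of 29.1 kcal/mol in free energy (low modes after Grimme, 1 atm) above the separated molecules at ωB97M-V/def2-TZVP//B3LYP-D3(BJ)/ma-def2-SVP (with p functions on hydrogen) in a conductor-like polarizable continuum model of acetonitrile.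

The standard state is the last thing on the list. The harmonic treatment on the other standard state gives a barrier of 26.4 kcal/mol in free energy (harmonic, 1 M) above the separated molecules at ωB97M-V/def2-TZVP//B3LYP-D3(BJ)/ma-def2-SVP (with p functions on hydrogen) in a conductor-like polarizable continuum model of acetonitrile. The treatment after Grimme on that standard state gives a barrier of 27.2 kcal/mol in free energy (low modes after Grimme, 1 M) above the separated molecules at ωB97M-V/def2-TZVP//B3LYP-D3(BJ)/ma-def2-SVP (with p functions on hydrogen) in a conductor-like polarizable continuum model of acetonitrile.

That leaves the question of where the step ends up. The geometry level alone gives a -28.9 kcal/mol reaction energy in electronic energy between the minima at the two ends of the path at B3LYP-D3(BJ)/ma-def2-SVP (with p functions on hydrogen) in a conductor-like polarizable continuum model of acetonitrile. The path ends with a -23.5 kcal/mol reaction energy in electronic energy between the minima at the two ends of the path at ωB97M-V/def2-TZVP//B3LYP-D3(BJ)/ma-def2-SVP (with p functions on hydrogen) in a conductor-like polarizable continuum model of acetonitrile. The calculation also has a -19.8 kcal/mol reaction energy in electronic energy between the separate, relaxed molecules of the two sides at ωB97M-V/def2-TZVP//B3LYP-D3(BJ)/ma-def2-SVP (with p functions on hydrogen) in a conductor-like polarizable continuum model of acetonitrile. The blind forecast of -6.0 kcal/mol for the reaction energy in electronic energy between the separate, relaxed molecules of the two sides at ωB97M-V/def2-TZVP//B3LYP-D3(BJ)/ma-def2-SVP (with p functions on hydrogen) in a conductor-like polarizable continuum model of acetonitrile lies 13.8 kcal/mol over the calculated value.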